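I start with the drawn ring of the bromo member, `C[C@@H:1]1[CH:3]=[C:9](Br)[CH2:6][N:7]=[N:8]1`. It has six ring atoms: C1, C3, C9, C6, N7 and N8. C1 carries a methyl group and is bonded to N8. C6 is a methylene carbon bonded to N7. N7 and N8 share a double bond. C3 and C9 share the ring's carbon-carbon double bond. The bromine sits on C9. The group that varies therefore stands right next to C6, one of the two carbons that lose nitrogen.

Now the step itself, `C[C@@H:1]1[CH:3]=[C:9](Br)[CH2:6][N:7]=[N:8]1>>C/[CH:1]=[CH:3]/[C:9](Br)=[CH2:6].[N:7]#[N:8]`. C1-N8 breaks. C6-N7 breaks. Two bonds break, and none forms as drawn. C1-C3 rises to a double bond, C9-C6 rises to a double bond, and C3-C9 drops to a single bond. N7-N8 ends as the triple bond of dinitrogen, which leaves. A diene stays behind, with the varied group on C9.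

All five members share this step. They differ at C9 alone. The others are the methyl member `C[C:9]1=[CH:3][C@@H:1](C)[N:8]=[N:7][CH2:6]1`, the chloro member `C[C@H:1]1[CH:3]=[C:9](Cl)[CH2:6][N:7]=[N:8]1`, the nitro member `C[C@@H:1]1[CH:3]=[C:9]([N+](=O)[O-])[CH2:6][N:7]=[N:8]1` and the trifluoromethyl member `C[C@@H:1]1[CH:3]=[C:9](C(F)(F)F)[CH2:6][N:7]=[N:8]1`. I sort them by the atom attached to C9. In the bromo and chloro members it is a halogen atom. In the methyl and trifluoromethyl members it is a carbon. In the nitro member it is a nitrogen with a formal positive charge. The methyl member has a methyl group on both C1 and C9.

Before I touch a number, I set down what a forecaster expected from these structures alone. The forecaster reasoned that a group able to couple with the double bond growing at C9-C6 should stabilise the transition state in proportion to that coupling. It expected the nitro group to couple most strongly and to give the lowest barrier. The forecaster thought that the halogens would come next through their lone pairs. It reasoned that bromine should accommodate the shifting electrons a little better than chlorine, with bromo placed under chloro. The forecaster judged that the methyl group would offer only weak help and would sit above the halogens. It argued that the trifluoromethyl group would have no lone pair or pi system to couple with and would carry the highest barrier.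

That gives me a full ranking of five to check. Energies come next. Barriers are counted from the reactant at its lowest located minimum; unless something else is named they are given in electronic energy, in the gas phase, at ωB97M-V/def2-TZVP//B3LYP-D3(BJ)/def2-SVP. Concerning the sequence of the five, the blind forecast that the barriers would rise in the order the nitro member, the bromo member, the chloro member, the methyl member and the trifluoromethyl member does not hold: in rising order of the barrier in electronic energy above the reactant at its lowest located minimum at ωB97M-V/def2-TZVP//B3LYP-D3(BJ)/def2-SVP in the gas phase: the nitro member, 10.1 kcal/mol; the bromo member, 11.8 kcal/mol, and the chloro member, 11.9 kcal/mol, and the trifluoromethyl member, 11.9 kcal/mol, about the same; the methyl member, 13.3 kcal/mol. The series has a range of 3.2 kcal/mol between the lowest and the highest value of the barrier in electronic energy above the reactant at its lowest located minimum at ωB97M-V/def2-TZVP//B3LYP-D3(BJ)/def2-SVP in the gas phase in the series. Beside it stands a range of 3.2 kcal/mol between the lowest and the highest value of the barrier in electronic energy above the reactant at its lowest located minimum at B3LYP-D3(BJ)/def2-SVP in the gas phase in the series.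

I take the other quantities one at a time. I begin with the energy of the whole step. In rising order of the reaction energy in electronic energy between the separate, relaxed molecules of the two sides at ωB97M-V/def2-TZVP//B3LYP-D3(BJ)/def2-SVP in the gas phase: the chloro member, -37.8 kcal/mol, and the bromo member, -37.5 kcal/mol, about the same; the methyl member, -36.2 kcal/mol, and the trifluoromethyl member, -35.5 kcal/mol, about the same; the nitro member, -34.3 kcal/mol.

Does the reaction energy go along with the barrier here?

Among the five members, in four of the six pairs that differ in both, the lower barrier in electronic energy above the reactant at its lowest located minimum at ωB97M-V/def2-TZVP//B3LYP-D3(BJ)/def2-SVP in the gas phase goes with the higher reaction energy between the separate, relaxed molecules of the two sides, in the other two with the lower: the two do not go one way together; in one further pair the barrier differs though the reaction energy does not.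

Next I go to the transition state itself. The charges are IAO charges and the bond orders are of Wiberg's kind, in the IAO basis, at B3LYP-D3(BJ)/def2-SVP. Along the path, the transition state is early in all five members.

I want the numbers behind that. On average the two breaking bonds stand at 35% of their change in bond order at the transition state of the nitro member. I set two neighbours down: on average the two breaking bonds stand at 38% of their change in bond order at the transition state of the trifluoromethyl member, and on average the two breaking bonds stand at 38% of their change in bond order at the transition state of the chloro member. Then come the remaining two rings: on average the two breaking bonds stand at 38% of their change in bond order at the transition state of the bromo member, and on average the two breaking bonds stand at 39% of their change in bond order at the transition state of the methyl member.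

One distance now, the one at the methyl-bearing end of the ring. I find C1-N8 at 1.92 Å at the transition state of the nitro member and C1-N8 at 1.89 Å at the transition state of the trifluoromethyl member. The methyl ring has C1-N8 at 1.86 Å at the transition state of the methyl member. The two halogen rings have C1-N8 at 1.84 Å at the transition state of the bromo member and C1-N8 at 1.84 Å at the transition state of the chloro member.

What about the charge next to the varied group? I look at C6 and find C6 with a charge of -0.20 e at the transition state of the nitro member and C6 with a charge of -0.20 e at the transition state of the trifluoromethyl member. The remaining three give C6 with a charge of -0.22 e at the transition state of the methyl member, C6 with a charge of -0.22 e at the transition state of the bromo member and C6 with a charge of -0.23 e at the transition state of the chloro member.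

My last question is how evenly C1-N8 and C6-N7 go. In rising order of the synchronicity at the transition state: the nitro member, 0.78; the trifluoromethyl member, 0.89; the bromo member, 0.95, and the chloro member, 0.96, and the methyl member, 0.96, about the same. I note the plain cases one by one: at the transition state of the bromo member, C1-N8 and C6-N7 are about equally far along, and C1-N8 and C6-N7 are about equally far along at the transition state of the chloro member. At the transition state of the methyl member, C1-N8 and C6-N7 are about equally far along.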